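The forecaster's first thought goes to the two sides of the step as drawn: `Fc1cc(F)cc([C:5]2=[CH:1][C@@H:9]3O[C@H:6]2[CH:8]=[CH:4]3)c1>>Fc1cc(F)cc([C:5]#[CH:1])c1.o1[cH:9][cH:4][cH:8][cH:6]1`. As drawn, from left to right, this step is a retro-Diels-Alder loss of an alkyne from a 7-oxanorbornadiene to a furan.

In the reactant, C9 and C6 are the two bridgeheads, joined through the oxygen atom. Two carbon bridges run between them: C4 and C8, held by a double bond, and C5 and C1, held by another double bond. The difluorophenyl ring stands on C5, and C1 bears a hydrogen. Two bonds break, C9-C1 and C6-C5. In the furan on the right, C9-C4 and C8-C6 are drawn double and C4-C8 is drawn single, and the alkyne has C5-C1 as its triple bond.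

What has to be known before any calculation? Three things: how high the barrier is, how long each breaking bond is at the top of the path, and where on the path that top lies.

The forecaster reasoned that the oxygen bridge and the release of furan would make the break-up easy. It expected a barrier below that of an all-carbon bicycle. The forecaster reasoned that the aryl ring on C5 could spread out the partial radical or charge character developing there. The C6-C5 bond should therefore stretch further at the transition state. The forecaster thought the unsubstituted C1 end would stay closer to C9. The forecaster reasoned that a step close to thermoneutral in electronic energy should have its transition state roughly midway along the path.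

How high, then, is the climb? The level is B3LYP-D3(BJ)/def2-TZVP//B3LYP-D3(BJ)/def2-SVP in the gas phase and the energies are given in free energy (low modes after Grimme, 1 M), unless something else is named; a barrier is counted from the reactant at its lowest located minimum. In the calculation, with the saddle point and the minima on both sides kept as optimised at B3LYP-D3(BJ)/def2-SVP, the barrier in free energy (low modes after Grimme, 1 M) above the reactant at its lowest located minimum in the gas phase comes to 31.4 kcal/mol at B3LYP-D3(BJ)/def2-SVP, 32.0 kcal/mol at B3LYP/6-31G(d), 32.5 kcal/mol at B3LYP-D3(BJ)/6-31G(d), 37.9 kcal/mol at ωB97M-V/def2-TZVP and 29.6 kcal/mol at B3LYP-D3(BJ)/def2-TZVP. The blind forecast of 27.0 kcal/mol for the barrier in free energy (low modes after Grimme, 1 M) above the reactant at its lowest located minimum at B3LYP-D3(BJ)/def2-TZVP//B3LYP-D3(BJ)/def2-SVP in the gas phase came out 2.6 kcal/mol too low. And the balance of the whole step? The computed step carries a reaction energy in free energy (low modes after Grimme, 1 M) between the separate, relaxed molecules of the two sides at B3LYP-D3(BJ)/def2-TZVP//B3LYP-D3(BJ)/def2-SVP in the gas phase that comes to -6.4 kcal/mol.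

Next comes the geometry, one bond at a time. What has to be known for C9-C1 is the length it reaches. The optimised structures have C9-C1 measuring 1.54 Å at the reactant end of the path and then C9-C1 measuring 1.93 Å at the transition state. The forecast of 2.12 Å for C9-C1 came out 0.19 Å too long.

The same question goes to C6-C5. The path takes it from C6-C5 measuring 1.56 Å at the reactant end of the path to C6-C5 measuring 2.39 Å at the transition state. For that bond, the forecast of 2.28 Å for C6-C5 came out 0.11 Å too short, which counts as a hit. Side by side, C6-C5 at the transition state, 2.39 Å, is longer than C9-C1, 1.93 Å.

Lengths leave a question open: how much of each bond remains at that point? Bond orders are Wiberg bond orders in the IAO basis and charges are IAO charges, at B3LYP-D3(BJ)/def2-SVP. The two breaking bonds appear as C9-C1 with a bond order of 0.52 at the transition state and C6-C5 with a bond order of 0.28. The ring that becomes furan needs the same check. The computed structure has C9-C4 with a bond order of 1.25, C8-C6 with a bond order of 1.35 and C4-C8 with a bond order of 1.54. The unit that leaves as the alkyne has C5-C1 with a bond order of 2.34.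

How far has each breaking bond come? C9-C1 has made 47% of its change in bond order, and C6-C5 has made 71% of its change in bond order. The two breaking bonds have made 59% of their change in bond order on average, with a synchronicity of 0.80 at the transition state. Does the path pause on the way? The path runs in one stage. Which bond moves sooner? Along the path C6-C5 changes before C9-C1, and at the transition state, C6-C5 is further along than C9-C1.

Where, finally, does the top of the path lie? The blind forecast that the transition state would be central holds: the transition state is central.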